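How high is the barrier of this step, what does its transition state look like, and how close can someone get from the structures alone?

Let us start with a forecaster who could see the two structures and the bonds that change, and who could see no number from the calculation. Here is the reaction as drawn: `C/[CH:6]=[CH:1]\N.C=[C:2](C)[O:7]C>>C=[C:2](C)[CH:6](C)[CH:1](N)[O:7]C`. Partner A is `C=[C:2](C)[O:7]C`, which bears C2 and O7, and partner B is `C/[CH:6]=[CH:1]\N`, which bears C1 and C6.

Read the left side first. C2 carries a methylene end, a methyl group and O7, and O7 carries a methyl group of its own. C1 carries an amino group and is joined by a double bond to C6, which carries a methyl group. On the right side, C2 still has its methylene end and its methyl group, C6 is now joined to C2, and O7 now sits on C1. So C2-C6 forms, O7-C1 forms and C2-O7 breaks, while C1-C6 drops to a single bond. The reacting atoms form a ring of four atoms at the transition state, with C2, C6, C1 and O7 as its corners.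

The forecaster reasoned that a ring of this tight kind would be poorly served by orbital overlap. It reasoned that the amino group would donate into C1 as the oxygen approached and that it would make C6 a good nucleophile toward C2. The forecaster argued that O7 would be a tolerable leaving group from C2. The forecaster pictured a transition state with iminium character at C1 and cation character at C2 and the oxygen bridging the two. The forecaster expected that this charge separation would cost energy even with the donors present. The forecaster reasoned that the enamine carbon C6 would drive the event, so that C2-C6 should be the more advanced of the two forming bonds and O7-C1 should be slightly longer. The forecaster concluded that bonds would break and form in balanced measure and that the charge separation would peak midway, which should place the transition state centrally.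

Now we can open the calculation, and the geometry comes first. At the new carbon-carbon bond the optimised structure has C2-C6 measuring 1.62 Å at the transition state. The forecast of 2.10 Å for C2-C6 was 0.48 Å too long. The path closes with C2-C6 measuring 1.52 Å at the product end of the path.

Now O7 and C1: the same structure shows O7-C1 measuring 2.25 Å at the transition state. The forecast of 2.15 Å for O7-C1 was 0.10 Å too short, which counts as a hit. The path closes here with O7-C1 measuring 1.44 Å at the product end of the path.

The bond that breaks has its own pair of values: the path opens with C2-O7 measuring 1.36 Å at the reactant end of the path and arrives at C2-O7 measuring 1.70 Å at the transition state. C2-O7 at the transition state, 1.70 Å, is shorter than O7-C1, 2.25 Å.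

How far each bond has come is a second question, and it takes bond orders to answer it. Charges are IAO charges and bond orders are Wiberg bond orders in the IAO basis, at B3LYP-D3(BJ)/def2-SVP. The computed saddle point has C2-C6 with a bond order of 0.83 at the transition state, O7-C1 with a bond order of 0.19 and C2-O7 with a bond order of 0.57. The drawn double bond of partner B appears as C1-C6 with a bond order of 1.08. For the two bonds that form, C2-C6 has covered 83% of the way to its product bond order, and O7-C1 has covered 21% of the way to its product bond order. For the bond that breaks, C2-O7 has covered 46% of the way to its product bond order. On average the three forming and breaking bonds stand at 50% of their change in bond order. The blind forecast that the transition state would be central holds: the saddle point is central.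

You can follow single atoms along the same stretch of the path. On the oxygen, the comparison runs from O7 with a charge of -0.33 e at the reactant end of the path to O7 with a charge of -0.50 e at the transition state. On partner B, it runs from C6 with a charge of -0.23 e at the reactant end of the path to C6 with a charge of -0.13 e at the transition state.

That leaves the energy, where your question began. A word on the convention: the level is ωB97M-V/def2-TZVP//B3LYP-D3(BJ)/def2-SVP in the gas phase and the energies are given in electronic energy, unless something else is named; a barrier is counted from the complex of the two partners. The step as a whole has a reaction energy in electronic energy between the minima at the two ends of the path at ωB97M-V/def2-TZVP//B3LYP-D3(BJ)/def2-SVP in the gas phase that comes to -12.1 kcal/mol.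

Reaching the transition state means distorting both partners, and the distorted partners then interact, so the climb can be split into those parts. The 69.3 kcal/mol of electronic energy to distort partner A, the 22.1 kcal/mol of electronic energy to distort partner B and the electronic interaction energy of -39.9 kcal/mol between them add up to the barrier of 51.5 kcal/mol in electronic energy above the separated molecules at B3LYP-D3(BJ)/def2-SVP in the gas phase.

The climb you asked about comes out as a barrier in electronic energy above the complex of the two partners at ωB97M-V/def2-TZVP//B3LYP-D3(BJ)/def2-SVP in the gas phase that comes to 60.8 kcal/mol. The blind forecast of 38.0 kcal/mol for the barrier in electronic energy above the complex of the two partners at ωB97M-V/def2-TZVP//B3LYP-D3(BJ)/def2-SVP in the gas phase was 22.8 kcal/mol too low.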